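`O(CC)c1ccc(C(O)=O)c[c:7]1-[n:4]1c(C)c[cH:2][c:9]1-[c:3]1[c:5]([O:10]Cc2ccccc2)ccc([cH:1]1)Cl`

Both sides of the step hold the same bonds and the same rings: a pyrrole ring with a methyl group, an aryl ring on N4 bearing an ethoxy group and a carboxylic acid, and a chlorinated benzene ring on C9 bearing a benzyloxy group.

`O(CC)c1ccc(C(O)=O)c[c:7]1-[n:4]1c(C)c[cH:2][c:9]1-[c:3]1[c:5]([O:10]Cc2ccccc2)ccc([cH:1]1)Cl`

The moving part is the bond C9-C3, which joins the pyrrole ring to the benzene ring. What happens here is a biaryl-type turn through the plane. Of the four atoms beside the axis, C2 bears a hydrogen, N4 bears an aryl ring, C1 bears a hydrogen and C5 bears an ether oxygen. A neural network potential named OrbMol v2 gave both energies and geometries. In the flat form N4 lines up with C1, and C2 with C5.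

The forecaster, given only the drawing and the motion, began with both flanks of the moving bond: N4 carried a large aryl ring, held nearly perpendicular to the pyrrole by the ring methyl and its own ethoxy group, and C5 carried the benzyloxy oxygen O10. It judged the flat form named here to be the milder arrangement, with H1 pointing toward the aryl group and O10 lying near H2. That contact seemed tolerable, perhaps weakly attractive, and small angle opening appeared enough to relieve it. The main cost, in its reading, lay in H1 pressing into the ipso carbon and the face of the aryl ring, with that substituent splaying away. Conjugation between the electron-rich pyrrole and the benzene ring was taken to give back only a little energy in the flat form. At the start it pictured the rings twisted enough to balance this crowding against residual conjugation, perhaps with some stacking between the aryl rings. It placed the barrier above that of a simple biaryl with a single ortho group, yet kept it moderate, since only hydrogen faced the bulky side.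

The geometry comes first. Before the turn the twist about C9-C3 is about 45°, at the transition state 4°, after the turn about 50°. The guess of 52° for the twist at the start was about 7° too wide. The dihedral angle N4-C9-C3-C5 measures 176° at the transition state. Where N4 passes C1, the nearest approach is C7···H1 at 2.22 Å. On the edge where C2 faces C5, the closest contact at the saddle point is H2···O10 at 2.15 Å. C9-C3 is 1.47 Å before the turn, 1.48 Å at the transition state and 1.47 Å after the turn. At the saddle point the angle C9-C3-C1 comes to 123°; it is 121° before the turn and 120° after the turn.

The potential stands in for ωB97M-V in def2-TZVPD. The energies follow on that footing. Gas-phase electronic energy is meant, measured from the starting minimum. The passage demands a climb of 6.6 kcal/mol to the saddle point and leaves a return barrier of 4.3 kcal/mol. The path was traced from one initial conformer. Counted from the start, the final form is 2.3 kcal/mol higher. On the barrier the forecaster said 7.0 kcal/mol, which is 0.4 kcal/mol too high. Only this passage was computed, not the one that brings N4 past C5.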